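Start with the bonds that form and break, and keep the whole step before you: `[Au+:7]<-1(<-[C:6](C)#[C:2]1c1c([NH2:5])c(ccc1)-c1c2[C@@](CCCn2cc1)(CC)CCC(=[O:1])O)<-[P:3](C(C)(C)C)(C(C)(C)C)C>>[Au:7](<-[P:3](C(C)(C)C)(C(C)(C)C)C)[C:2]1c2c(c(-c3c4[C@](CCC(=[O:1])O)(CC)CCCn4cc3)ccc2)[NH2+:5][C:6]=1C`. As drawn, C6-N5 forms, and Au7-C6 breaks. What happens here is the attack of an ortho heteroatom on an aryl alkyne bound to gold. What sits on the metal? At the start Au7 bears di-tert-butylmethylphosphine. Both geometries and energies were computed with OrbMol v2 (a neural network potential).

Now read the rest of the drawing. Au7 holds C2 and C6 side-on, and these two carbons are the alkyne. C6 carries a methyl group, and C2 sits on a benzene ring. The neighbouring ring carbon carries N5, an amine nitrogen with H5 on it. The next carbon along carries a pyrrole ring fused to a six-membered ring, and the quaternary stereocentre of that ring holds an ethyl group and a propanoic acid chain. The carbonyl oxygen of that acid is O1. In the final drawing, C2, C6, N5 and two benzene carbons make a five-membered ring, an indole skeleton. Au7 stays on C2, and the plus sign stands on N5.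

What does the drawing leave open? First, how does the metal sit on the alkyne, and how does it let go of C6? In the starting form Au7-C2 is 2.30 Å, at the top of the barrier 2.11 Å, in the final form 2.06 Å. Au7-C6 moves from 2.30 Å through 2.70 Å at the top of the barrier to 3.06 Å. What happens to the alkyne itself? C2-C6 is 1.22 Å in the starting form, 1.26 Å at the top of the barrier and 1.33 Å in the final form. The angle Au7-C2-C6 runs from 74° through 104° at the top of the barrier to 127°. And the axis through the metal? At the top of the barrier the angle P3-Au7-C2 is 175°, in the final form 179°. How far apart are the ring atoms as they join? C6-N5 goes from 2.30 Å at the top of the barrier to 1.50 Å in the final form. What about the acid chain? H5···O1 runs from 2.6 Å in the starting form to 2.1 Å at the top of the barrier and to 2.0 Å in the final form.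

Now turn to the energies. OrbMol v2 imitates ωB97M-V/def2-TZVPD, and a small network taught at that level on like steps corrected its electronic energies. The system is a cation with one charge, computed without a counterion. The zero is the starting form, with gas-phase electronic energy, except where stated. The step takes a climb of 14.7 kcal/mol in electronic energy to the saddle point and a free energy barrier of 16.0 kcal/mol at 298 K and one atmosphere (low modes after Grimme). The barrier belongs to a single starting conformer. The end lies 11.7 kcal/mol below the start in electronic energy. The profile also gives 26.4 kcal/mol in electronic energy for the reverse step. The electronic energies hold no zero-point energy. Thermal terms were taken from the potential without the correction. In free energy at 298 K, the end minus the start is -7.4 kcal/mol. The earlier and later steps of the cycle were not computed.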